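Start with what you can read off the drawing, and take the first molecule, `C/[CH:4]=[N+:2](/C)[O-:3]`. What do you see on C4? A methyl group and one hydrogen, and a double bond to N2. N2 carries the formal positive charge, a methyl group of its own, and O3, which carries the formal negative charge. Now the second molecule, `CC(C)/[CH:1]=[CH:9]\C`. Its double bond joins C1 and C9. What sits on those two carbons? C1 bears an isopropyl group, C9 bears a methyl group, and each keeps one hydrogen.

Here is the whole step as drawn: `C/[CH:4]=[N+:2](/C)[O-:3].CC(C)/[CH:1]=[CH:9]\C>>CC(C)[C@@H:1]1[C@H:4](C)[N:2](C)[O:3][C@@H:9]1C`. The step drawn here, read from left to right, is a 1,3-dipolar cycloaddition of a nitrone to an alkene.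

Compare the two sides, atom by atom. On the right, C4 is joined to C1 and O3 is joined to C9, so two bonds form: C4-C1 and O3-C9. C4-N2 drops to a single bond, and so does C1-C9. The product is a ring of five atoms: C1, C4, N2, O3 and C9. Every substituent you met on the left is still in place on that ring, and neither N2 nor O3 carries a formal charge any more. Three ring carbons, C1, C4 and C9, are stereocentres as drawn. The path we follow is the exo one, with the methyl group of the alkene as the reference group.

Two conventions now, so that you can read what comes. What follows is electronic energy at B3LYP-D3(BJ)/def2-SVP in the gas phase, with each barrier counted from the complex of the two partners, wherever nothing else is named. By bond order is meant the Wiberg bond order in the IAO basis.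

Put your eye on C4 and C1, and on O3 and C9. 3% into the stretch of the path in which the bonds change, the electronic energy at B3LYP-D3(BJ)/def2-SVP in the gas phase stands at 7.5 kcal/mol above the complex of the two partners; C4-C1 is 2.80 Å long (bond order 0.05), O3-C9 is 2.55 Å long (0.06).

Now walk on along the path, and keep those same four atoms in view. Where does the transition state lie? The transition state lies at 51% of the stretch of the path in which the bonds change. And how would you class that transition state, going by its two forming bonds? At the transition state the two forming bonds stand, on average, at 39% of their change in bond order; under 40% counts as early and over 60% as late, so it is early; the per cent of the stretch measures something else, the place on the way.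

Look again at C4-C1 and O3-C9 at that spot. 51% into the stretch of the path in which the bonds change, the electronic energy at B3LYP-D3(BJ)/def2-SVP in the gas phase stands at 19.1 kcal/mol above the complex of the two partners; C4-C1 is 2.21 Å long (bond order 0.39), O3-C9 is 2.12 Å long (0.35). At 51% of that stretch the path is not yet at its end: the energy there lies 37.9 kcal/mol above the minimum at the product end of the path. The calculation gives a reaction energy that comes to -18.8 kcal/mol in electronic energy between the minima at the two ends of the path at B3LYP-D3(BJ)/def2-SVP in the gas phase.

And how high is the climb for this step? The path carries a barrier that comes to 19.1 kcal/mol in electronic energy above the complex of the two partners at B3LYP-D3(BJ)/def2-SVP in the gas phase, and beside it stands a barrier that comes to 22.2 kcal/mol in electronic energy above the complex of the two partners at ωB97M-V/def2-TZVP//B3LYP-D3(BJ)/def2-SVP in the gas phase.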